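`C/[CH:9]=[CH:3]/[CH:8]=[CH2:4].Clc1ccc(C[CH:5]=[O:6])cc1`

What exactly is meant by "the barrier" of this step, and is there one number for it?

Start with the ring of six atoms in which the bonds change, C9, C3, C8, C4, O6 and C5, in the reaction as drawn: `C/[CH:9]=[CH:3]/[CH:8]=[CH2:4].Clc1ccc(C[CH:5]=[O:6])cc1>>C[C@@H:9]1[CH:3]=[CH:8][CH2:4][O:6][C@H:5]1Cc1ccc(Cl)cc1`. The step drawn here, read from left to right, is a hetero-Diels-Alder reaction of a diene with a heterodienophile. On the left stand two molecules. The diene `[CH2:4]=[CH:8]/[CH:3]=[CH:9]/C` is a chain of four carbons, C9, C3, C8 and C4, with a methyl group on C9 and a methylene end at C4. The aldehyde `[O:6]=[CH:5]Cc1ccc(Cl)cc1` offers its carbon-oxygen double bond, C5-O6, and C5 carries a methylene group linked to a chlorinated benzene ring.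

Now read across the arrow. C9-C5 forms and C4-O6 forms, and these two new bonds close the ring. C3-C8 rises to a double bond. C9-C3 and C8-C4 drop to single bonds, and C5-O6 drops to a single bond. The product `C[C@@H:9]1[CH:3]=[CH:8][CH2:4][O:6][C@H:5]1Cc1ccc(Cl)cc1` therefore has a six-membered ring holding one oxygen, with the methyl group on C9 and the chlorinated arm on C5. The transition state of this step is exo.

The saddle point is one structure, yet its barrier can be quoted as several different numbers, all correct. So ask some plain questions. How high does it lie above the two separated molecules? Does that height move when the level of theory changes on the same geometries? What does a solvent continuum do to it? And where does the step end?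

Let us settle the footing: energies are given in electronic energy at ωB97M-V/def2-TZVP//B3LYP-D3(BJ)/def2-SVP in the gas phase and a barrier is counted from the separated molecules, unless something else is named. This step has a 25.7 kcal/mol barrier above the separated molecules, in electronic energy at ωB97M-V/def2-TZVP//B3LYP-D3(BJ)/def2-SVP in the gas phase.

Now keep the geometries and change the level of theory. On the geometries optimised at B3LYP-D3(BJ)/def2-SVP, the saddle point's and those of the minima on both sides, the barrier in electronic energy above the separated molecules in the gas phase comes to 19.6 kcal/mol at B3LYP-D3(BJ)/def2-SVP, 25.0 kcal/mol at ωB97X-D/6-311+G(d,p), 23.0 kcal/mol at ωB97X-D/def2-SVP, 26.8 kcal/mol at ωB97X-D/def2-TZVP and 25.7 kcal/mol at ωB97M-V/def2-TZVP. Take the level of the geometries as the yardstick, and go through the shifts one at a time. With B3LYP-D3(BJ)/def2-SVP as the reference, ωB97X-D/def2-SVP//B3LYP-D3(BJ)/def2-SVP gives a barrier, counted from the separated molecules, that is 3.4 kcal/mol higher, in electronic energy in the gas phase. Next, with B3LYP-D3(BJ)/def2-SVP as the reference, ωB97X-D/6-311+G(d,p)//B3LYP-D3(BJ)/def2-SVP gives a barrier, counted from the separated molecules, that is 5.4 kcal/mol higher, in electronic energy in the gas phase. Then, with B3LYP-D3(BJ)/def2-SVP as the reference, ωB97X-D/def2-TZVP//B3LYP-D3(BJ)/def2-SVP gives a barrier, counted from the separated molecules, that is 7.2 kcal/mol higher, in electronic energy in the gas phase.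

What about the solvent continuum? Here the calculation offers two solvents, each with two models. First, the barrier, counted from the separated molecules, rises by 1.5 kcal/mol on the way from the gas phase into a conductor-like polarizable continuum model of toluene, at B3LYP-D3(BJ)/def2-SVP, in electronic energy. Next, the barrier, counted from the separated molecules, rises by 2.0 kcal/mol on the way from the gas phase into the SMD (solvation model based on density) continuum model of toluene, at B3LYP-D3(BJ)/def2-SVP, in electronic energy. Then, the barrier, counted from the separated molecules, rises by 2.8 kcal/mol on the way from the gas phase into a conductor-like polarizable continuum model of acetonitrile, at B3LYP-D3(BJ)/def2-SVP, in electronic energy. Finally, the barrier, counted from the separated molecules, rises by 3.0 kcal/mol on the way from the gas phase into the SMD (solvation model based on density) continuum model of acetonitrile, at B3LYP-D3(BJ)/def2-SVP, in electronic energy.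

That leaves the end of the path, the ring product. The reaction has a reaction energy of -25.5 kcal/mol between the minima at the two ends of the path, in electronic energy at ωB97M-V/def2-TZVP//B3LYP-D3(BJ)/def2-SVP in the gas phase. The calculation also gives a reaction energy of -22.9 kcal/mol between the minima at the two ends of the path, in electronic energy at B3LYP-D3(BJ)/def2-SVP in the gas phase.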